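`C[C:7](c1ccccc1)=[N+:8]=[N-:4].[CH:5]#[CH:1]>>C[C@:7]1(c2ccccc2)[N:8]=[N:4][CH:1]=[CH:5]1`

`C[C:7](C#N)=[N+:8]=[N-:4].[CH:5]#[CH:1]>>C[C@:7]1(C#N)[N:8]=[N:4][CH:1]=[CH:5]1`

Each of the two reactions drawn here, read from left to right, is a 1,3-dipolar cycloaddition of a diazo compound to an alkyne.

The single change between the two structures is the group on C7: the phenyl member has a phenyl group there, the cyano member a cyano group. Everything else in the drawings is shared. In each diazo compound C7 also carries a methyl group and a double bond to N8, and N8 is doubly bonded to the terminal nitrogen N4, with a formal positive charge on N8 and a formal negative charge on N4. Both members take ethyne as partner, a molecule of two carbons, C5 and C1, joined by a triple bond, each with one hydrogen. Two bonds form in each reaction: C7-C5 and N4-C1. No bond breaks as drawn. C7-N8 drops to a single bond, and C5-C1 drops to a double bond. The changed group stands directly on C7, an atom of the new bond C7-C5, and its own bonds are drawn alike on both sides. Each product is a neutral ring of five atoms, C7, N8, N4, C1 and C5, with a double bond between N8 and N4 and another between C1 and C5. C7, now bonded to four groups, holds the methyl group and the phenyl group in the one product, the methyl group and the cyano group in the other.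

A barrier means, for both members, the height above the separated molecules; at 1.0 kcal/mol or less a gap counts as too close to call; the kind of energy and the medium stay the same throughout: electronic energy, in the gas phase; no structure is optimised anew for either level: the geometries are those of B3LYP-D3(BJ)/def2-SVP. At M06-2X/def2-TZVP one finds a barrier of 16.4 kcal/mol for the phenyl member and of 17.8 kcal/mol for the cyano member: the phenyl member has the lower barrier, by 1.4 kcal/mol. At ωB97M-V/def2-TZVP the calculation gives 14.5 kcal/mol for the phenyl member and 16.2 kcal/mol for the cyano member; the phenyl member's is the lower by 1.7 kcal/mol. The change from M06-2X/def2-TZVP to ωB97M-V/def2-TZVP moves the phenyl member's barrier by -1.9 kcal/mol and the cyano member's by -1.6 kcal/mol: the gap (the cyano member's barrier less the phenyl member's) goes from +1.4 kcal/mol to +1.7 kcal/mol and so moves by 0.3 kcal/mol. For the 329 pairs counted in this class, which 315 reactions make up, a single barrier moves by a median of 1.7 kcal/mol, the gap of a pair by a median of 0.2 kcal/mol, signs left aside; eight of ten gaps stay within 0.5 kcal/mol; counted over the 252 pairs whose gap is called at M06-2X/def2-TZVP: the same order at ωB97M-V/def2-TZVP in 239, the other order in none, too close to call in 13; the count takes in this pair too. With a further pair of the class in view, the gap at M06-2X/def2-TZVP carries over to ωB97M-V/def2-TZVP as it is, within 0.5 kcal/mol in eight cases of ten; against a gap's 0.2 kcal/mol, a barrier's own median move is 1.7 kcal/mol: twice as much or more; how true either level is lies outside these numbers. For this pair the gap's move is 0.3 kcal/mol: within the 0.5 kcal/mol that covers eight cases of ten; the pair's order holds: the phenyl member has the lower barrier at M06-2X/def2-TZVP and at ωB97M-V/def2-TZVP.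

How often such an estimate holds was counted on some computed cases of the class; for further cases it may hold less often.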